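The forecaster could see the structures, the bonds that change, the method and the medium. It could see no computed number at all. I start from the same drawing: `O=[C:6]1[CH2:8]/[C:1](=C\c2ccncc2)[O:5]1>>O=[C:6]=[CH2:8].C(c1ccncc1)=[C:1]=[O:5]`.

I read the left side. The reactant holds a four-membered ring. Its atoms are C6, C8, C1 and O5. C6 is the acyl carbon and carries the outer oxygen. C8 is a methylene carbon between C6 and C1. C1 bears O5 and an exocyclic double bond to a carbon that carries the pyridine ring. O5 closes the ring back to C6.

Now the right side. C8 and C6 leave with the outer oxygen as `[CH2:8]=[C:6]=O`. C1 and O5 leave with the pyridine-bearing carbon as `[O:5]=[C:1]=Cc1ccncc1`. Two bonds break: C8-C1 and C6-O5. C8-C6 rises to a double bond. O5-C1 rises to a double bond as well.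

The step drawn here, read from left to right, is a [2+2] cycloreversion of a 4-alkylidene beta-lactone to two ketenes.

That fixes the bonds. Now the forecaster's reasoning. The forecaster reasoned that giving up two sigma bonds for two weak cumulene pi bonds should be costly. The forecaster thought the pyridine ring should conjugate with the new ketene and trim the barrier somewhat. The forecaster guessed a barrier from those two terms. The forecaster argued that C6-O5 should be polarised and that O5 should be able to carry negative charge. The forecaster concluded that C6-O5 should stretch further than C8-C1. The forecaster guessed a length for each of the two bonds. The forecaster pictured both bonds stretched and both ketene fragments nearly linear. The forecaster concluded that the transition state should be late.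

Now the calculation, one item at a time. The barrier goes at the top of my list.

The level is ωB97M-V/def2-TZVP//B3LYP-D3(BJ)/def2-SVP in the gas phase and the energies are given in electronic energy, unless something else is named; a barrier is counted from the minimum at the reactant end of the path. The climb comes out as a 48.3 kcal/mol barrier in electronic energy above the minimum at the reactant end of the path at ωB97M-V/def2-TZVP//B3LYP-D3(BJ)/def2-SVP in the gas phase. The blind forecast of 48.0 kcal/mol for the barrier in electronic energy above the minimum at the reactant end of the path at ωB97M-V/def2-TZVP//B3LYP-D3(BJ)/def2-SVP in the gas phase was 0.3 kcal/mol too low, which counts as a hit. The end of the path brings a 23.5 kcal/mol reaction energy in electronic energy between the minima at the two ends of the path at ωB97M-V/def2-TZVP//B3LYP-D3(BJ)/def2-SVP in the gas phase.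

Energies done. I turn to the two breaking bonds. The ring starts out with a C8-C1 distance of 1.51 Å at the reactant end of the path and a C6-O5 distance of 1.40 Å. I move on along the path. The optimised structure shows a C8-C1 distance of 1.65 Å at the transition state. The forecast of 2.00 Å for C8-C1 was 0.35 Å too long. Its partner in the ring shows a C6-O5 distance of 2.35 Å. The forecast of 2.10 Å for C6-O5 was 0.25 Å too short.

Lengths done. Next I need bond orders. The bond orders are of Wiberg's kind, in the IAO basis and the charges are IAO charges, at B3LYP-D3(BJ)/def2-SVP. What motion crosses the saddle point? The computed structure has a single imaginary frequency of 388i cm-1. Of the stretching of the two breaking bonds in the imaginary mode, C6-O5 makes up 81%. The path has a single stage.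

Now I ask how far each bond has come. The breaking pair stands at a C8-C1 bond order of 0.73 at the transition state and a C6-O5 bond order of 0.14. The two ring bonds beside them stand at a C8-C6 bond order of 1.21 and an O5-C1 bond order of 1.47. C8-C1 has made 28% of its change in bond order. C6-O5 has made 85% of its change in bond order. On average the two breaking bonds stand at 56% of their change in bond order. The breaking pair also carries a synchronicity of 0.49 at the transition state. The blind forecast that the transition state would be late does not hold: this is a central transition state.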